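A: Two bonds are at stake in `FC(F)(F)[C:2]([CH2:9][C@@H:5](c1ccccc1)[CH:7]=[CH2:1])=[CH2:6]>>FC(F)(F)[C:2](=[CH2:9])[CH2:6][CH2:1]/[CH:7]=[CH:5]\c1ccccc1`: C1-C6 forms and C5-C9 breaks.

B: What happens to the bonds between those two ends?

A: C7-C5 rises to a double bond, C9-C2 rises to a double bond, C1-C7 drops to a single bond, and C2-C6 drops to a single bond.

B: And the substituents?

A: The phenyl group stands on C5 and the trifluoromethyl group on C2, on both sides of the arrow. At the saddle point the reacting atoms form a ring of six atoms, a boat.

B: What do we call the step?

A: The step drawn here, read from left to right, is a Cope rearrangement.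

B: Where do the geometries come from?

A: The saddle point and the minima on both sides were optimised at B3LYP-D3(BJ)/def2-SVP. Every other level is a single point on those geometries.

B: Then the questions are plain. How high is the barrier, and what number does each single point give for it? What does each give for the reaction energy?

A: Here barriers are counted from the reactant at its lowest located minimum; unless something else is named they are given in electronic energy, in the gas phase, at B3LYP-D3(BJ)/def2-SVP. The optimised structures give a barrier of 38.2 kcal/mol in electronic energy above the reactant at its lowest located minimum at B3LYP-D3(BJ)/def2-SVP in the gas phase.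

B: And with another basis set?

A: One single point gives a barrier of 37.8 kcal/mol in electronic energy above the reactant at its lowest located minimum at B3LYP-D3(BJ)/6-31G(d)//B3LYP-D3(BJ)/def2-SVP in the gas phase. The next one brings a barrier of 36.6 kcal/mol in electronic energy above the reactant at its lowest located minimum at B3LYP-D3(BJ)/def2-TZVP//B3LYP-D3(BJ)/def2-SVP in the gas phase.

B: Now another method.

A: That single point gives a barrier of 44.5 kcal/mol in electronic energy above the reactant at its lowest located minimum at M06-2X/6-31G(d)//B3LYP-D3(BJ)/def2-SVP in the gas phase. Then comes a barrier of 46.1 kcal/mol in electronic energy above the reactant at its lowest located minimum at ωB97X-D/6-311+G(d,p)//B3LYP-D3(BJ)/def2-SVP in the gas phase. The final entry is a barrier of 45.9 kcal/mol in electronic energy above the reactant at its lowest located minimum at ωB97X-D/def2-TZVP//B3LYP-D3(BJ)/def2-SVP in the gas phase.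

B: Now the reaction energies, in the same sequence of levels.

A: The calculation starts from a reaction energy in electronic energy between the separate, relaxed molecules of the two sides at B3LYP-D3(BJ)/def2-SVP in the gas phase that comes to -2.4 kcal/mol. Next stands a reaction energy in electronic energy between the separate, relaxed molecules of the two sides at B3LYP-D3(BJ)/6-31G(d)//B3LYP-D3(BJ)/def2-SVP in the gas phase that comes to -2.7 kcal/mol. Then there is a reaction energy in electronic energy between the separate, relaxed molecules of the two sides at B3LYP-D3(BJ)/def2-TZVP//B3LYP-D3(BJ)/def2-SVP in the gas phase that comes to -2.0 kcal/mol. The following single point has a reaction energy in electronic energy between the separate, relaxed molecules of the two sides at M06-2X/6-31G(d)//B3LYP-D3(BJ)/def2-SVP in the gas phase that comes to -2.0 kcal/mol. After it comes a reaction energy in electronic energy between the separate, relaxed molecules of the two sides at ωB97X-D/6-311+G(d,p)//B3LYP-D3(BJ)/def2-SVP in the gas phase that comes to -1.8 kcal/mol. The list closes with a reaction energy in electronic energy between the separate, relaxed molecules of the two sides at ωB97X-D/def2-TZVP//B3LYP-D3(BJ)/def2-SVP in the gas phase that comes to -1.9 kcal/mol.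

B: How far does each single point stand from the geometry's own level for the barrier?

A: Take them in turn. In electronic energy in the gas phase, the change from B3LYP-D3(BJ)/def2-SVP to B3LYP-D3(BJ)/6-31G(d)//B3LYP-D3(BJ)/def2-SVP moves the barrier, counted from the reactant at its lowest located minimum, by 0.4 kcal/mol, which counts as about the same.

B: The next basis set?

A: There, in electronic energy in the gas phase, the change from B3LYP-D3(BJ)/def2-SVP to B3LYP-D3(BJ)/def2-TZVP//B3LYP-D3(BJ)/def2-SVP lowers the barrier, counted from the reactant at its lowest located minimum, by 1.6 kcal/mol.

B: And the other methods?

A: For the first of them, in electronic energy in the gas phase, the change from B3LYP-D3(BJ)/def2-SVP to M06-2X/6-31G(d)//B3LYP-D3(BJ)/def2-SVP raises the barrier, counted from the reactant at its lowest located minimum, by 6.4 kcal/mol. For the next, in electronic energy in the gas phase, the change from B3LYP-D3(BJ)/def2-SVP to ωB97X-D/6-311+G(d,p)//B3LYP-D3(BJ)/def2-SVP raises the barrier, counted from the reactant at its lowest located minimum, by 7.9 kcal/mol.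

B: And the final single point?

A: Here, in electronic energy in the gas phase, the change from B3LYP-D3(BJ)/def2-SVP to ωB97X-D/def2-TZVP//B3LYP-D3(BJ)/def2-SVP raises the barrier, counted from the reactant at its lowest located minimum, by 7.7 kcal/mol.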